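`COC(=O)[C:8]1=[C:3](c2cccnc2)[O:4][C:7](=[O:2])[C:9]1=[O:5]`

The reactant is a five-membered ring of four carbons and one oxygen, running C3, O4, C7, C9, C8 in turn. A methyl ester group sits on C8 and a pyridine ring on C3, and these two carbons share the one carbon-carbon double bond of the ring. O4 links C3 to C7, and C7 bears O2 as a carbonyl group, so C7 is a lactone carbon: it is bonded to O4, O2 and C9 and carries no substituent. C9 is a further carbonyl carbon, with O5, and stands between C7 and C8, so the two carbonyl groups are adjacent. The reaction as drawn is `COC(=O)[C:8]1=[C:3](c2cccnc2)[O:4][C:7](=[O:2])[C:9]1=[O:5]>>COC(=O)[C:8]([C:3](c1cccnc1)=[O:4])=[C:9]=[O:5].[C-:7]#[O+:2]`.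

Read from left to right, C7 leaves with O2 as carbon monoxide, `[C-:7]#[O+:2]`, and the ring opens. To reach that product C7 must give up both of its links to the rest of the ring, O4-C7 and C7-C9: two bonds break, none forms, and one reactant gives two products. What remains is the open chain `COC(=O)[C:8](=[C:9]=[O:5])[C:3](=[O:4])c1cccnc1`. O4 is now a ketone oxygen on C3, which still bears the pyridine ring. C8 bears the ester group, is joined to C3 by a single bond and is joined to C9 by a double bond. C9 keeps its double bond to O5, so it is a carbon with two double bonds, the central carbon of a ketene. C7, left with O2 alone, is drawn with a triple bond and opposite formal charges on carbon and oxygen. How high is the barrier to this loss of carbon monoxide?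

Each number in a solvent rests on single points at the gas-phase geometries, in electronic energy at B3LYP-D3(BJ)/def2-SVP, and is set against the gas phase; the barrier is counted from the minimum at the reactant end of the path; up to 0.5 kcal/mol counts as about the same. The calculation gives this step a barrier of 29.0 kcal/mol in the gas phase. Acetonitrile raises the barrier by 2.7 kcal/mol in the conductor-like model and raises it by 3.7 kcal/mol in SMD. Toluene raises the barrier by 1.5 kcal/mol in the conductor-like model and raises it by 2.3 kcal/mol in SMD. Acetonitrile leaves the barrier 1.2 kcal/mol above where toluene leaves it, both in the conductor-like model. Charges are IAO charges. As drawn, the labelled atoms are the five ring atoms C3, O4, C7, C8 and C9 and the carbonyl oxygens O2 and O5; O4-C7 and C7-C9 break, O4-C3 rises to a double bond, C9-C8 rises to a double bond, C8-C3 drops to a single bond, and C7-O2 rises to a triple bond. The labelled atoms bear about as much charge, whatever its sign, at the transition state as at the reactant end of the path. Of every 100 steps computed alike whose labelled atoms bear about as much charge, signs aside, at the transition state, acetonitrile in the conductor-like model lowers the barrier in 46, leaves it about the same in 36 and raises it in 18: this step is one of the 18 with the higher barrier; in SMD acetonitrile raises this step's barrier.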